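Take the groups at the reacting atoms as drawn in `[H]/N=[C:6](/CN)[C:8](=[O:3])[NH:9]O>>[O+:3]#[C-:8].[H]/N=[C:6](/CN)[NH:9]O`. C6 is an imine carbon: it has a double bond to a nitrogen bearing one hydrogen, a single bond to the carbon of an aminomethyl group, and a single bond to C8. C8 is a carbonyl carbon, double-bonded to O3, and its third bond goes to N9. N9 carries one hydrogen and a hydroxyl group. The reactant is therefore an open-chain amide with an imine carbon on its carbonyl carbon and a hydroxyl group on its nitrogen. Its class: steps of two public data sets, computed anew, in which bonds between the same elements form, break and change their order in the same pattern.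

Setting the two sides against each other, one bond forms and two break. N9-C6 forms. C8-C6 breaks and N9-C8 breaks, so C8 keeps O3 as its one partner and leaves the chain with it. C8-O3 is drawn double in the reactant and triple in `[C-:8]#[O+:3]`, carbon monoxide, with a formal plus charge on O3 and a formal minus charge on C8. No hydrogen changes its atom in this step. What is new in the second product, `[H]/N=[C:6](/CN)[NH:9]O`, is the N9-C6 bond: C6 now bears N9, with its hydrogen and its hydroxyl group, where it bore C8, and the chain is one carbonyl unit shorter. At the saddle point C6, C8 and N9 form a ring of three atoms, and C8-O3 lies outside that ring.

The geometries come from B3LYP-D3(BJ)/def2-SVP; the barriers, electronic energies in the gas phase, count from the minimum at the reactant end of the path. This step's barrier is 71.3 kcal/mol at M06-2X/def2-TZVP and 70.8 kcal/mol at ωB97M-V/def2-TZVP: it moves by -0.5 kcal/mol. For that change the class's median is +0.1 kcal/mol over 58 steps computed alike; eight of ten lie between -0.9 kcal/mol and +0.8 kcal/mol; this step lies inside that span. Between M06-2X/def2-TZVP and ωB97M-V/def2-TZVP the class's median move is small, +0.1 kcal/mol: on a next step of this class computed alike it is the allowance that counts: 1.0 kcal/mol around the barrier at M06-2X/def2-TZVP with the median added, as in eight of ten or more of these steps. For this step the sum is 71.4 kcal/mol and the barrier at ωB97M-V/def2-TZVP 70.8 kcal/mol: 0.6 kcal/mol apart, within the allowance; without the median added the miss is 0.5 kcal/mol; this step is itself among the 58 steps counted.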